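`N#CC[S@:1]([S:8][CH3:7])=[O:9]>>[CH2:7]=[S:8].N#CC[S:1][OH:9]`

`Fc1c(F)c(F)c([S@:1]([S:8][CH3:7])=[O:9])c(F)c1F>>[CH2:7]=[S:8].Fc1c(F)c(F)c([S:1][OH:9])c(F)c1F`

Each of the two reactions drawn here, read from left to right, is a syn elimination of a thiosulfinate over five centres, giving a thiocarbonyl compound and a sulfenic acid.

The single change between the two structures is the carbon group on S1. The cyanomethyl member carries a methylene bearing a cyano group there. The pentafluorophenyl member carries a benzene ring, joined through one ring carbon, with fluorine on each of the other five. The rest of the two reactants is drawn alike: S1 holds O9 by a double bond and S8 by a single bond, and S8 holds a methyl group whose carbon is C7, with H7 among its hydrogens.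

The arrows read the same way for both members. O9 picks up H7, so H7-O9 forms and H7-C7 breaks. S8-S1 breaks as well. C7-S8 rises to a double bond, and S1-O9 drops to a single bond. The atoms H7, C7, S8, S1 and O9 make up the ring of five reacting atoms.

The changed group stands directly on S1, an atom that loses its bond to S8 and keeps O9. The bond that ties the group to S1 is drawn alike on both sides of each reaction.

C7 and S8 come off as a thiocarbonyl compound with a methylene end, the same molecule from both members. The other product is a sulfenic acid, in which S1 still carries the changed group and is joined to O9, which now bears the former H7.

Each structure is the one optimised in the gas phase, with the solvent model added by a single-point calculation; all barriers here are electronic energies from one level, B3LYP-D3(BJ)/def2-SVP; either member's barrier starts from the reactant at its lowest located minimum; no lower barrier is named where the two lie within 1.0 kcal/mol. The cyanomethyl member comes to a barrier of 18.9 kcal/mol in the gas phase, the pentafluorophenyl member to one of 16.0 kcal/mol, a gap of 2.9 kcal/mol with the pentafluorophenyl member as the lower. For the cyanomethyl member the barrier in a conductor-like polarizable continuum model of toluene is 19.4 kcal/mol, for the pentafluorophenyl member it is 16.6 kcal/mol, a gap of 2.8 kcal/mol with the pentafluorophenyl member as the lower. Between the gas phase and the conductor-like model of toluene the two barriers move by +0.5 kcal/mol (the cyanomethyl member) and +0.6 kcal/mol (the pentafluorophenyl member); taken as the pentafluorophenyl member's barrier less the cyanomethyl member's, the gap is -2.9 kcal/mol in the gas phase and -2.8 kcal/mol in the conductor-like model of toluene, a move of 0.1 kcal/mol. Across 79 counted pairs of 61 reactions in this class, a barrier's move has a median size of 0.5 kcal/mol, a gap's move one of 0.2 kcal/mol, and eight of ten gaps move by no more than 0.4 kcal/mol; 40 of the pairs have a gap that is called in the gas phase: in the conductor-like model of toluene the order is kept in 36 of these, turned round in none and too close to call in 4; this pair is one of those counted. With a further pair of the class in view, the gap in the conductor-like model of toluene is usually found within 0.4 kcal/mol of the gap in the gas phase; the barriers themselves move at least twice as far: 0.5 kcal/mol in the median against 0.2 kcal/mol; the 0.4 kcal/mol comes from the spread of the gaps' moves and says nothing of the error of the continuum model. This pair's gap moves by 0.1 kcal/mol, within the allowance of 0.4 kcal/mol; and the order stands: the lower barrier is the pentafluorophenyl member's in the gas phase and in the conductor-like model of toluene.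

How often such an estimate holds was counted on some computed cases of the class; for further cases it may hold less often.

A basis as small as def2-SVP describes oxidised sulfur poorly. The gas-phase barriers are better taken from ωB97M-V/def2-TZVP, which on the same geometries gives 29.5 kcal/mol for the cyanomethyl member and 26.4 kcal/mol for the pentafluorophenyl member.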